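`CC(C)Oc1ccc(/[C:9](=[N:7]\C)[N:8]=[N+:2]=[N-:1])cc1`

N7-N1 is the one bond that has to be made, and no bond has to break outright: `CC(C)Oc1ccc(/[C:9](=[N:7]\C)[N:8]=[N+:2]=[N-:1])cc1>>CC(C)Oc1ccc(-[c:9]2[n:7](C)[n:1][n:2][n:8]2)cc1`. The step drawn here, read from left to right, is an azide-tetrazole ring closure.

By bond order is meant the Wiberg bond order in the IAO basis, by charge the IAO charge. Besides the new bond, three bonds change in order when the tetrazole is read in its Kekulé form: C9-N8 gains double-bond character, and N7-C9 and N8-N2 go from double to single. N2-N1 stays double in that form, but goes down in computed order.

Now the drawn structures. On the left, C9 has three neighbours: the aryl ring, N7 through a double bond, and N8 through a single bond. N7 bears a methyl group. N8 starts a chain of three nitrogens, N8, N2 and N1, with a formal positive charge on N2 and a formal negative charge on N1. The aryl ring holds an isopropoxy group para to C9. The molecule thus has two branches on C9, and the step joins N7 to the outer end of the chain.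

On the right stands a five-membered ring of one carbon and four nitrogens. Around this ring the sequence runs C9, N7, N1, N2, N8 and back to C9. The methyl group stays on N7, and the aryl ring stays on C9. The two sides hold the same atoms, so one molecule turns into an isomer of itself.

What does the climb from the reactant end look like? The distance to watch runs between N7 and N1, the two atoms of the new bond. What follows is electronic energy at B3LYP-D3(BJ)/def2-SVP in the gas phase wherever nothing else is named, with each barrier counted from the minimum at the reactant end of the path. On the climb, at 25% of the stretch of the path in which the bonds change the electronic energy at B3LYP-D3(BJ)/def2-SVP in the gas phase is 12.6 kcal/mol above the minimum at the reactant end of the path, with N7-N1 at 2.27 Å (bond order 0.25).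

Where does the top of the climb stand, and how high is it? The transition state lies at 31% of the stretch of the path in which the bonds change. The calculation gives the ring closure a barrier of 12.8 kcal/mol in electronic energy above the minimum at the reactant end of the path at B3LYP-D3(BJ)/def2-SVP in the gas phase. Beside it stands a barrier of 13.6 kcal/mol in electronic energy above the minimum at the reactant end of the path at ωB97M-V/def2-TZVP//B3LYP-D3(BJ)/def2-SVP in the gas phase.

How far have the bond changes come at that top? Judged by how far the bond changes have come, the transition state is early.

In how many stages do the bonds change on the way across? Along the path the bonds change in one stage.

Where does the new bond reach the midpoint of its change? N7-N1 is half changed at 58% of the stretch of the path in which the bonds change.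

What is there to see beyond the top? The pair to read is again N7 and N1, now inside the forming ring. Beyond the top, at 75% of the stretch of the path in which the bonds change the electronic energy at B3LYP-D3(BJ)/def2-SVP in the gas phase is 1.6 kcal/mol above the minimum at the reactant end of the path, with N7-N1 at 1.70 Å (bond order 0.84). At 75% of that stretch the path is not yet at its end: the energy there lies 19.9 kcal/mol above the minimum at the product end of the path. The calculation finds a reaction energy of -18.3 kcal/mol in electronic energy between the minima at the two ends of the path at B3LYP-D3(BJ)/def2-SVP in the gas phase.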